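`CC[N:8]=[N+:3]=[N-:9].c1coc([C:6]#[CH:4])n1>>CC[n:8]1[n:3][n:9][c:6](-c2ncco2)[cH:4]1`

`CC[N:8]=[N+:3]=[N-:9].Fc1cccc([C:6]#[CH:4])c1>>CC[n:8]1[n:3][n:9][c:6](-c2cccc(F)c2)[cH:4]1`

Each of the two reactions drawn here, read from left to right, is a 1,3-dipolar cycloaddition of an azide to an alkyne.

The single change between the two structures lies on C6 of the alkyne: the oxazol-2-yl member has an oxazol-2-yl ring there, the 3-fluorophenyl member a 3-fluorophenyl ring. The azide in each member is ethyl azide, a chain of three nitrogen atoms with the ethyl group on N8, the formal positive charge on the central N3 and the formal negative charge on the terminal N9. The alkyne in each member is terminal: C4 carries hydrogen, C6 carries the varied group, and a triple bond joins the two carbons. The oxazol-2-yl ring has five atoms, with oxygen and nitrogen flanking the ring carbon bonded to C6. The 3-fluorophenyl ring has six carbon atoms, with fluorine at the meta position relative to the ring carbon bonded to C6. In each reaction two bonds form, N8-C4 and N9-C6, and no bond breaks. The varied group therefore stands directly on an atom that gains a bond. Each product is a five-membered triazole ring made up of N8, N3, N9, C6 and C4, with the ethyl group on N8 and hydrogen on C4.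

The two barriers have one kind of zero: the separated molecules; electronic energy and the gas phase hold for every barrier here; two barriers that lie 1.0 kcal/mol or less apart count as too close to call; both levels are asked on one set of geometries, optimised at B3LYP-D3(BJ)/def2-SVP.

The barriers at M06-2X/def2-TZVP are 20.4 kcal/mol for the oxazol-2-yl member and 22.2 kcal/mol for the 3-fluorophenyl member: the oxazol-2-yl member has the lower one, by 1.8 kcal/mol.

At ωB97M-V/def2-TZVP the calculation gives 18.2 kcal/mol for the oxazol-2-yl member and 19.8 kcal/mol for the 3-fluorophenyl member; the gap is 1.6 kcal/mol, and the lower barrier is the oxazol-2-yl member's.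

Going from M06-2X/def2-TZVP to ωB97M-V/def2-TZVP, the barrier of the oxazol-2-yl member moves by -2.2 kcal/mol, that of the 3-fluorophenyl member by -2.4 kcal/mol; the gap between the two, counted as the 3-fluorophenyl member's barrier less the oxazol-2-yl member's, changes from +1.8 kcal/mol to +1.6 kcal/mol, by 0.2 kcal/mol.

For the 420 pairs counted in this class, which 327 reactions make up, a gap moves by 0.1 kcal/mol in the median where a barrier moves by 2.6 kcal/mol (sizes alone), and by 0.3 kcal/mol or less in eight pairs of ten; among the 229 pairs with a called gap at M06-2X/def2-TZVP the order is the same at ωB97M-V/def2-TZVP for 217, the other way round for none and too close to call for 12; the count holds this pair too.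

If a further pair of this class is in question, the estimate of the gap at ωB97M-V/def2-TZVP is the gap at M06-2X/def2-TZVP, to within 0.3 kcal/mol in eight cases of ten; a single barrier is another matter: its median move, 2.6 kcal/mol, is at least twice the gap's, 0.1 kcal/mol; the 0.3 kcal/mol comes from the spread of the gaps' moves and holds nothing of the error of either level.

With 0.2 kcal/mol, the move of this pair's gap lies within the 0.3 kcal/mol that eight of ten keep; the pair's order holds: the oxazol-2-yl member has the lower barrier at M06-2X/def2-TZVP and at ωB97M-V/def2-TZVP.

How often such an estimate holds was counted on some computed cases of the class; for further cases it may hold less often.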